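Which bonds have to be made and broken in `C[C:2]1=[C:4]([NH2:9])[CH2:7]CC1=O>>C[C:2]1([C-:4]=[NH2+:9])C(=O)C[CH2:7]1`, and what does each reacting atom bear at the end? A class here gathers steps in which the same bonds change; in this step a carbon-carbon bond forms, a carbon-carbon bond breaks, a carbon-nitrogen single bond becomes a double bond and a carbon-carbon double bond becomes a single bond; its fellow members are steps that start from one molecule, from a public data set, recomputed here. Membership goes by the changing bonds and by which of them share an atom, not by what else the molecule bears; the largest member has 10 non-hydrogen atoms. C7-C2 has to be made and C7-C4 has to be broken. The reactant is a ketone with a five-membered carbocycle, and the ring runs from C2 through C4 and C7 to an unlabelled methylene and on to the carbonyl carbon, which is bonded to C2. The ring's double bond joins C2 and C4, and neither of these two atoms carries a hydrogen. C2 bears a methyl group and the carbonyl carbon. C4 bears the amino group, whose nitrogen is N9, and the methylene C7. In the step, C7 exchanges its partner, C4, for C2. C4-N9 rises to a double bond, and C4-C2 drops to a single bond. At the saddle point, three of the four labelled atoms form a ring and the other lies outside it. The product is a ketone with a four-membered ring, closed by the new bond C7-C2. C2 now bears four carbon neighbours. C4 stands outside the ring, bonded to C2 and N9 alone, with a formal negative charge, and N9 holds a formal positive charge. The two barriers are taken from the minimum at the reactant end of the path; one level serves throughout, B3LYP-D3(BJ)/def2-SVP in the gas phase, for geometries and harmonic frequencies too; in this class one molecule passes through the saddle point. To the electronic barrier is added the change in zero-point energy, the energy that a molecule's vibrations keep even at absolute zero. This step has an electronic barrier of 91.8 kcal/mol; with zero-point energy it stands at 89.6 kcal/mol: a correction of -2.2 kcal/mol. -2.0 kcal/mol is the median correction over 110 of the class's steps, and -2.6 kcal/mol to -1.6 kcal/mol holds four in five of them; the step told here lies inside that range. Taking 2.0 kcal/mol off the electronic barrier of each of these steps gave the one with zero-point energy to within 0.6 kcal/mol in at least four cases in five: the margin to keep. Here: 91.8 kcal/mol less 2.0 kcal/mol leaves 89.8 kcal/mol, against 89.6 kcal/mol computed: 0.2 kcal/mol apart, inside the margin.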